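How does this molecule come apart into its two fragments, and how close did a forecast from the drawing alone come?

Let us begin with what the forecaster could see: the structures, the bonds that change, the level of theory and the medium. It saw none of the calculated numbers. You can stand where it stood, so look at the reaction as drawn: `[H]/N=[C:2](/C)[NH:5][CH:9](CC)[NH2:8]>>[H]/N=[C:2](/C)[NH2:8].[H]/[N:5]=[CH:9]/CC`.

Read the left side atom by atom. C2 carries the methyl group, a doubly bonded nitrogen with its hydrogen, and N5. N5 links C2 to C9. C9 carries the ethyl group and the amino nitrogen N8. Now read the right side. N8 sits on C2 in one fragment, and N5 is doubly bonded to C9 in the other. So the list of changes is this: C2-N8 forms, N5-C2 breaks, C9-N8 breaks, and C9-N5 rises to a double bond. The reacting atoms are C2, N5, C9 and N8, and at the transition state they form a ring of four atoms.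

From these structures the forecaster reasoned that an exchange through a four-membered cycle would be costly. It thought the orbitals would align poorly for making and breaking bonds at once. It also expected the partial charges on N5, C9 and N8 to be poorly stabilized. The forecaster expected the substituents to help somewhat. C2 should accept the lone pair of N8, and the ethyl group on C9 should add some stabilization. The barrier should stay costly even with that help.

The forecaster pictured C2-N8 as fairly advanced and still long. It expected N5-C2 to be only moderately stretched, because C2 should keep partial conjugation to N5 until late. The forecaster reasoned that forming and breaking would keep pace in a single cyclic motion, and it concluded that the transition state would be central.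

Now we can turn to the calculation. Energies are given in electronic energy at ωB97M-V/def2-TZVP//B3LYP-D3(BJ)/def2-SVP in the gas phase, unless something else is named, and a barrier is counted from the minimum at the reactant end of the path. The step as a whole comes with a 10.0 kcal/mol reaction energy in electronic energy between the minima at the two ends of the path at ωB97M-V/def2-TZVP//B3LYP-D3(BJ)/def2-SVP in the gas phase. The climb itself comes out as a barrier of 67.5 kcal/mol in electronic energy above the minimum at the reactant end of the path at ωB97M-V/def2-TZVP//B3LYP-D3(BJ)/def2-SVP in the gas phase. The blind forecast of 38.0 kcal/mol for the barrier in electronic energy above the minimum at the reactant end of the path at ωB97M-V/def2-TZVP//B3LYP-D3(BJ)/def2-SVP in the gas phase lies 29.5 kcal/mol under the calculated value.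

The transition state has a single imaginary frequency of 417i cm-1, and the path runs in one stage.

Take the bond that leaves C2 next. The path opens with N5-C2 measuring 1.39 Å at the reactant end of the path, and the optimised structure has N5-C2 measuring 2.07 Å at the transition state. The forecast of 1.60 Å for N5-C2 is 0.47 Å shorter than the calculated value.

The new bond comes next. Its final form is C2-N8 measuring 1.38 Å at the product end of the path, and the calculation has C2-N8 measuring 1.60 Å at the transition state. The forecast of 1.80 Å for C2-N8 is 0.20 Å longer than the calculated value.

The third bond shows C9-N8 measuring 1.46 Å at the reactant end of the path and C9-N8 measuring 1.61 Å at the transition state.

Lengths alone leave open how far each bond has come, so we need one more measure. For that question, by bond order is meant the Wiberg bond order in the IAO basis, by charge the IAO charge, at B3LYP-D3(BJ)/def2-SVP. The transition state has C2-N8 with a bond order of 0.76 at the transition state and N5-C2 with a bond order of 0.35. Beside them stand C9-N8 with a bond order of 0.75 and C9-N5 with a bond order of 1.19. C2-N8 has covered 66% of the way to its product bond order, and N5-C2 has covered 70% of the way to its product bond order. C9-N8 has covered 26% of the way to its product bond order. Along the path N5-C2 and C2-N8 change together, and along the path C9-N8 lags behind C2-N8. So the forecaster's guess that forming and breaking would keep pace holds for N5-C2 but not for C9-N8.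

Two nitrogens are worth a look as well. For N5 the calculation has a charge of -0.35 e on N5 at the reactant end of the path and a charge of -0.66 e on N5 at the transition state. For N8 the same two points show a charge of -0.56 e on N8 at the reactant end of the path and a charge of -0.31 e on N8 at the transition state.

Finally, look at the motion that carries the molecule across the top. N5-C2 makes up 52% of the stretching of the three forming and breaking bonds in the imaginary mode, and C9-N8 makes up 31% of the stretching of the three forming and breaking bonds in the imaginary mode. C2-N8 makes up 17% of the stretching of the three forming and breaking bonds in the imaginary mode.

The three forming and breaking bonds have made 54% of their change in bond order on average at the transition state. On the overall look of the transition state, the blind forecast that the transition state would be central holds: this is a central transition state.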